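`[H]/N=[CH:8]/[N:9](CCC[NH2:3])[CH3:1]`

Start with the bonds. C1-H1 breaks. N3-H3 breaks. N9-C8 breaks. H3-H1 forms and N3-C8 forms. C1-N9 rises to a double bond. That is the whole ledger, and I hold on to it.

Now the molecule. The reactant is `[H]/N=[CH:8]/[N:9](CCC[NH2:3])[CH3:1]`. N9 carries three things: the methyl carbon C1, the amidine carbon C8 and a chain of three methylene groups. At the other end of that chain sits N3 with its hydrogens, H3 among them. The chain lets N3 come round to C8.

What comes out? One product is `[H]/N=[CH:8]/[NH:3]CCC[N:9]=[CH2:1]`, the other is `[H][H]`. C8 has changed its nitrogen partner: it was on N9, now it is on N3. N9 keeps C1 and the chain, and C1 is now a methylene end. H1 and H3 leave as a pair.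

How do the reacting atoms sit at the saddle point? They form a ring of six atoms. I trace it: C1, H1, H3, N3, C8, N9, and back to C1. Every bond in my ledger lies on that ring. Good.

Now I need energies, and a convention comes with them: what follows is electronic energy at B3LYP-D3(BJ)/def2-SVP in the gas phase wherever nothing else is named, with each barrier counted from the minimum at the reactant end of the path. The saddle point and both minima were optimised at B3LYP-D3(BJ)/def2-SVP, and every other level is a single point on those structures.

How high is the barrier at each level? Keeping the structures of the saddle point and of the minima on both sides as B3LYP-D3(BJ)/def2-SVP gave them, the barrier in electronic energy above the minimum at the reactant end of the path in the gas phase is 81.0 kcal/mol at B3LYP-D3(BJ)/def2-SVP, 84.1 kcal/mol at B3LYP/def2-SVP and 87.3 kcal/mol at M06-2X/def2-TZVP.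

What separates the two ends of the path? At the geometry's own level I find a reaction energy in electronic energy between the minima at the two ends of the path at B3LYP-D3(BJ)/def2-SVP in the gas phase that comes to 30.8 kcal/mol.

Next level, the one without the added correction in its name. For the barrier, set against B3LYP-D3(BJ)/def2-SVP, B3LYP/def2-SVP//B3LYP-D3(BJ)/def2-SVP raises the barrier, counted from the minimum at the reactant end of the path, by 3.1 kcal/mol, both in electronic energy in the gas phase. For the two ends, the single points give a reaction energy in electronic energy between the minima at the two ends of the path at B3LYP/def2-SVP//B3LYP-D3(BJ)/def2-SVP in the gas phase that comes to 29.4 kcal/mol.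

Then the remaining level. Here the calculation has a reaction energy in electronic energy between the minima at the two ends of the path at M06-2X/def2-TZVP//B3LYP-D3(BJ)/def2-SVP in the gas phase that comes to 31.3 kcal/mol. As for the barrier, set against B3LYP-D3(BJ)/def2-SVP, M06-2X/def2-TZVP//B3LYP-D3(BJ)/def2-SVP raises the barrier, counted from the minimum at the reactant end of the path, by 6.3 kcal/mol, both in electronic energy in the gas phase.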